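`[CH2:3]=[N+:2]=[N-:6].CCS(=O)(=O)[C:8]#[N:5]`

What does replacing one hydrogen on C3 by an acetyl group do to the step `[CH2:3]=[N+:2]=[N-:6].CCS(=O)(=O)[C:8]#[N:5]>>CCS(=O)(=O)[C:8]1=[N:5][N:6]=[N:2][CH2:3]1`?

The reacting atoms form a ring of five atoms: C3, N2, N6, N5 and C8. C3, N2 and N6 belong to `[CH2:3]=[N+:2]=[N-:6]` in the hydrogen member and to `CC(=O)[CH:3]=[N+:2]=[N-:6]` in the acetyl member; C8 and N5 are the cyano group of `CCS(=O)(=O)[C:8]#[N:5]`, the same partner in both. Two bonds form, C3-C8 and N6-N5, while C3-N2 drops to a single bond and C8-N5 drops from a triple to a double bond. The products are `CCS(=O)(=O)[C:8]1=[N:5][N:6]=[N:2][CH2:3]1` and `CCS(=O)(=O)[C:8]1=[N:5][N:6]=[N:2][C@H:3]1C(C)=O`. The acetyl group stands on C3, directly on an atom that gains a bond. The ethylsulfonyl group stands on C8 in both members, at the other end of that new bond.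

This opens several questions. How high is the barrier in each member? How far has each new bond come at each transition state, and does the acetyl group on C3 bear on C3-C8 and N6-N5 alike? How evenly do the two bonds change, and where does each step end?

What follows is electronic energy at ωB97M-V/def2-TZVP on geometries from B3LYP-D3(BJ)/def2-SVP in the gas phase wherever nothing else is named, with each barrier counted from the separated molecules. As for the barrier, going from the hydrogen member to the acetyl member raises the barrier in electronic energy above the separated molecules at ωB97M-V/def2-TZVP//B3LYP-D3(BJ)/def2-SVP in the gas phase by 7.2 kcal/mol, from 5.1 kcal/mol to 12.3 kcal/mol.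

Now the transition states. By bond order is meant the Wiberg bond order in the IAO basis, at B3LYP-D3(BJ)/def2-SVP. The acetyl group stands on C3, and the bond to ask about next is C3-C8. The share of its change in bond order that C3-C8 has made at the transition state of the acetyl member, 47%, is larger than that at the transition state of the hydrogen member, 40%. Then comes N6-N5, the bond opposite C3 in the ring: N6-N5 stands at 16% of its change in bond order at the transition state of the hydrogen member, and N6-N5 stands at 21% of its change in bond order at the transition state of the acetyl member. Within each member, which of the two new bonds has come further? C3-C8 is further along than N6-N5 at the transition state of the hydrogen member, and at the transition state of the acetyl member, N6-N5 is less advanced than C3-C8. For the two bonds as a pair, the mean share of their change in bond order that the two forming bonds have made at the transition state of the hydrogen member, 28%, is smaller than that at the transition state of the acetyl member, 34%. Where on the path do these structures stand? The transition state is early in both members.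

How evenly do the two new bonds change? The synchronicity at the transition state of the hydrogen member, 0.57, and that at the transition state of the acetyl member, 0.62, are about the same.

And where does each step end? The reaction energy in electronic energy between the separate, relaxed molecules of the two sides at ωB97M-V/def2-TZVP//B3LYP-D3(BJ)/def2-SVP in the gas phase for the hydrogen member, -24.8 kcal/mol, is lower than that for the acetyl member, -13.2 kcal/mol.

Last comes one other pair of barriers: the barrier in electronic energy above the separated molecules at B3LYP-D3(BJ)/def2-SVP in the gas phase for the acetyl member, 4.2 kcal/mol, is higher than that for the hydrogen member, -0.8 kcal/mol.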